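At the reactant end of the path stand two separate molecules. One is `C/[N+:3]([CH2-:8])=[CH:4]/C#N`: a positively charged nitrogen N3 carries a methyl group, a negatively charged methylene carbon C8, and a double bond to C4, which in turn bears a hydrogen and a cyano group. The other is `CC(=O)[C:5]#[CH:7]`: an alkyne whose inner carbon C5 holds an acetyl group and whose outer carbon C7 holds only a hydrogen.

The product is `CC(=O)[C:5]1=[CH:7][C@H:4](C#N)[N:3](C)[CH2:8]1`. Its ring has five members, made of N3, C4, C7, C5 and C8. Reading the two drawings against each other gives the list of what has to happen. C4-C7 forms. C8-C5 forms. The triple bond C7-C5 drops to a double bond inside the new ring, and the double bond N3-C4 drops to a single bond. The formal charges on N3 and C8 are gone in the product, and C4 has become a stereocentre bearing the cyano group.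

Three things are open. How high is the barrier? Where on the way does the transition state lie? Do the bond changes come in one stage or in several?

To read the path, two conventions are needed. For the energies, the level is B3LYP-D3(BJ)/def2-SVP in the gas phase and the energies are given in electronic energy, unless something else is named; a barrier is counted from the complex of the two partners. For the bonds, the bond orders are of Wiberg's kind, in the IAO basis.

What do the two carbon-carbon contacts look like at the start of the stretch? The thing to look at is the distance from each end of the three-atom unit C4, N3, C8 to its alkyne carbon, and in the calculation at 2% of the stretch of the path in which the bonds change the electronic energy at B3LYP-D3(BJ)/def2-SVP in the gas phase is 2.4 kcal/mol above the complex of the two partners, with C4-C7 at 2.67 Å (bond order 0.09), C8-C5 at 2.80 Å (0.06).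

How high is the top of the profile? The computed path passes over a barrier in electronic energy above the complex of the two partners at B3LYP-D3(BJ)/def2-SVP in the gas phase that comes to 4.9 kcal/mol. With the energy taken again on the same geometries, the result is a barrier in electronic energy above the complex of the two partners at ωB97M-V/def2-TZVP//B3LYP-D3(BJ)/def2-SVP in the gas phase that comes to 5.3 kcal/mol.

Where does this top lie? Measured along the path, the transition state comes at 27% of the stretch of the path in which the bonds change. As a verdict on its character, judged by how far the bond changes have come, the transition state is early.

How far does each new bond have to travel along the path to reach the midpoint of its own change? For the bond at the cyano-bearing carbon, C4-C7 reaches half of its change at 42% of the stretch of the path in which the bonds change. For the bond at the methylene carbon, C8-C5 reaches half of its change at 55% of that stretch.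

Is there any pause or plateau between the changes? On this count, along the path the bonds change in one stage.

What remains is the product end. There the ring is to be inspected at the same two contacts as at the start, now as ring bonds flanking the remaining double bond, along with the energy relative to where the partners began: at 98% of the stretch of the path in which the bonds change the electronic energy at B3LYP-D3(BJ)/def2-SVP in the gas phase is 49.2 kcal/mol below the complex of the two partners, with C4-C7 at 1.56 Å (bond order 0.95), C8-C5 at 1.54 Å (0.95).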